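Notes on this one, starting at the reactant end with every bond as drawn: `C[Si:6](C)(C)[C@H:8]1[CH:2]=[CH:5][CH:1]=[C:3]1C(=O)C(F)(F)F`. It is a five-membered ring of carbons. C8 is the saturated ring carbon, and it holds one hydrogen and the trimethylsilyl group, bonded through Si6, which has three methyl groups besides its bond to C8. Going round the ring from C8, the atoms run C2, C5, C1, C3 and back to C8. The drawing has double bonds at C2-C5 and C1-C3, with C5-C1 single between them. C3 carries the trifluoroacetyl group. So C8 has two ring neighbours, C2 and C3, and they differ: C2 holds a hydrogen, C3 holds the trifluoroacetyl group.

With labels, the step is `C[Si:6](C)(C)[C@H:8]1[CH:2]=[CH:5][CH:1]=[C:3]1C(=O)C(F)(F)F>>C[Si:6](C)(C)[C@@H:2]1[CH:8]=[C:3](C(=O)C(F)(F)F)[CH:1]=[CH:5]1`. The step drawn here, read from left to right, is a [1,5]-sigmatropic shift of a silyl group around a cyclopentadiene ring.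

Reading the two sides against each other, Si6 is bonded to C8 on the left and to C2 on the right. Si6-C2 forms and Si6-C8 breaks. In the ring, C8-C3 rises to a double bond and C5-C1 rises to a double bond, while C2-C5 drops to a single bond and C1-C3 drops to a single bond. On the right, C2 is the saturated ring carbon, holding its hydrogen and Si6. The trifluoroacetyl group stays on C3 on both sides, and the ring has five members on both sides.

One convention for the numbers: what follows is electronic energy at B3LYP-D3(BJ)/def2-SVP in the gas phase wherever nothing else is named, with each barrier counted from the minimum at the reactant end of the path. Also, by bond order is meant the Wiberg bond order in the IAO basis.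

The atoms to watch are Si6, C2 and C8. At 3% of the stretch of the path in which the bonds change the electronic energy at B3LYP-D3(BJ)/def2-SVP in the gas phase is 2.9 kcal/mol above the minimum at the reactant end of the path, with Si6-C2 at 2.64 Å (bond order 0.07), Si6-C8 at 2.01 Å (0.67).

Where does the transition state lie? The transition state lies at 42% of the stretch of the path in which the bonds change, and judged by how far the bond changes have come, the transition state is central.

How do Si6, C2 and C8 stand there? At 42% of the stretch of the path in which the bonds change the electronic energy at B3LYP-D3(BJ)/def2-SVP in the gas phase is 9.7 kcal/mol above the minimum at the reactant end of the path, with Si6-C2 at 2.27 Å (bond order 0.33), Si6-C8 at 2.22 Å (0.38).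

How high is the climb to it? The calculation has a 9.7 kcal/mol barrier in electronic energy above the minimum at the reactant end of the path at B3LYP-D3(BJ)/def2-SVP in the gas phase. Next to it stands a 7.7 kcal/mol barrier in electronic energy above the minimum at the reactant end of the path at ωB97M-V/def2-TZVP//B3LYP-D3(BJ)/def2-SVP in the gas phase.

Do Si6-C8 and Si6-C2 change together or one after the other? Along the path Si6-C8 and Si6-C2 change together. Along the path the bonds change in one stage.

Back to Si6 once more, with C2 and C8 in view. At 98% of the stretch of the path in which the bonds change the electronic energy at B3LYP-D3(BJ)/def2-SVP in the gas phase is 1.8 kcal/mol above the minimum at the reactant end of the path, with Si6-C2 at 2.00 Å (bond order 0.66), Si6-C8 at 2.62 Å (0.07).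

Note that the point at 98% of that stretch is not the path's end: its energy stands 2.4 kcal/mol above the minimum at the product end of the path. In the calculation the step has a reaction energy in electronic energy between the minima at the two ends of the path at B3LYP-D3(BJ)/def2-SVP in the gas phase that comes to -0.6 kcal/mol.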